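`CC(=O)N(C)[C:5](=[CH2:2])[N-:9][N+:1]#[C:4]c1ccccc1`

A: The drawing has one new bond, C4-C2, and no bond that breaks: `CC(=O)N(C)[C:5](=[CH2:2])[N-:9][N+:1]#[C:4]c1ccccc1>>CC(=O)N(C)[C:5]1=[N:9][N:1]=[C:4](c2ccccc2)[CH2:2]1`.

B: And the bonds between those two atoms?

A: N9-C5 rises to a double bond, C5-C2 drops to a single bond, and C4-N1 drops to a double bond. C2 and C4 are the two ends of the chain C2, C5, N9, N1, C4. The product is a five-membered ring with two neighbouring nitrogens in it.

A: The step drawn here, read from left to right, is a 1,5-electrocyclisation of an N-vinyl nitrile imine.

B: Which groups sit on the reacting atoms?

A: C4 carries the phenyl ring, and C2 is a bare methylene end. C5 carries an amide nitrogen with a methyl and an acetyl group. N9 has a formal minus charge and N1 a formal plus charge.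

B: How far apart are C4 and C2 at the saddle point?

A: The optimised structure has a C4-C2 distance of 2.46 Å at the transition state, against a C4-C2 distance of 1.51 Å at the product end of the path. The charges are IAO charges and the bond orders are of Wiberg's kind, in the IAO basis, at B3LYP-D3(BJ)/def2-SVP.

B: What share of its change has the new bond made there?

A: C4-C2 stands at 24% of its change in bond order at the transition state, with a C4-C2 bond order of 0.29.

B: And the bonds of the chain?

A: The saddle point shows an N9-C5 bond order of 1.24, a C4-N1 bond order of 2.00 and a C5-C2 bond order of 1.50.

B: Where does that place it between the two ends of the path?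

A: The transition state is early, and the path runs in one stage.

B: Does charge pass between the two closing atoms on the way there?

A: The methylene end has C2 with a charge of -0.39 e at the reactant end of the path and C2 with a charge of -0.41 e at the transition state. The phenyl-bearing end has C4 with a charge of 0.07 e at the reactant end of the path and C4 with a charge of 0.05 e at the transition state.

B: How high is the barrier?

A: Barriers are counted from the minimum at the reactant end of the path; unless something else is named they are given in electronic energy, in the gas phase, at ωB97M-V/def2-TZVP//B3LYP-D3(BJ)/def2-SVP. The calculation gives an 11.7 kcal/mol barrier in electronic energy above the minimum at the reactant end of the path at ωB97M-V/def2-TZVP//B3LYP-D3(BJ)/def2-SVP in the gas phase.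

B: And with a continuum medium around the molecule?

A: Going from the gas phase to the SMD (solvation model based on density) continuum model of acetonitrile at B3LYP-D3(BJ)/def2-SVP, in electronic energy, lowers the barrier, counted from the reactant at its lowest located minimum, by 1.8 kcal/mol.

B: Where does the step end?

A: The ring closure ends with a -51.5 kcal/mol reaction energy in electronic energy between the minima at the two ends of the path at ωB97M-V/def2-TZVP//B3LYP-D3(BJ)/def2-SVP in the gas phase.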